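In `C[Si](C)(C)[C:7]1=[CH:6][CH:1]=[CH:3][C@:2]1(C)[CH:8]=O>>C[Si](C)(C)[C:7]1=[C:2](C)[C@@H:3]([CH:8]=O)[CH:1]=[CH:6]1`, the bond C8-C3 has to form and the bond C8-C2 has to break. The formyl carbon C8 starts on C2, the ring carbon that also carries the methyl group, and ends on the neighbouring ring carbon C3. The five-membered ring stays intact, and its double bonds change places: C2-C7 rises to a double bond and C1-C6 rises to a double bond, and C3-C1 drops to a single bond and C6-C7 drops to a single bond. The trimethylsilyl group stays on C7. The step drawn here, read from left to right, is a [1,5]-sigmatropic shift of an acyl group around a cyclopentadiene ring.

Two questions stand open. How high is the barrier to this step, and how far does its number differ from one level of theory to the next? The saddle point and the minima on both sides were optimised at B3LYP-D3(BJ)/def2-SVP, and each further level in this paragraph is a single point on those structures. The setting, unless another is named: electronic energy, B3LYP-D3(BJ)/def2-SVP, the gas phase, with a barrier measured from the reactant at its lowest located minimum. The level of the geometry itself yields a 15.0 kcal/mol barrier in electronic energy above the reactant at its lowest located minimum at B3LYP-D3(BJ)/def2-SVP in the gas phase. The step as a whole comes with a 1.9 kcal/mol reaction energy in electronic energy between the reactant and the product, each at its lowest located minimum at B3LYP-D3(BJ)/def2-SVP in the gas phase.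

Now to the other levels, taken one functional after another and one basis set after another. The first single point shares its basis set with the level of the geometry and comes to a 13.6 kcal/mol barrier in electronic energy above the reactant at its lowest located minimum at B3LYP/def2-SVP//B3LYP-D3(BJ)/def2-SVP in the gas phase. Alongside stands a 0.1 kcal/mol reaction energy in electronic energy between the reactant and the product, each at its lowest located minimum at B3LYP/def2-SVP//B3LYP-D3(BJ)/def2-SVP in the gas phase. In electronic energy in the gas phase, the change from B3LYP-D3(BJ)/def2-SVP to B3LYP/def2-SVP//B3LYP-D3(BJ)/def2-SVP lowers the barrier, counted from the reactant at its lowest located minimum, by 1.4 kcal/mol.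

What does a change of basis set give? The next single point comes to a 14.8 kcal/mol barrier in electronic energy above the reactant at its lowest located minimum at B3LYP-D3(BJ)/6-31G(d)//B3LYP-D3(BJ)/def2-SVP in the gas phase. Alongside stands a 1.6 kcal/mol reaction energy in electronic energy between the reactant and the product, each at its lowest located minimum at B3LYP-D3(BJ)/6-31G(d)//B3LYP-D3(BJ)/def2-SVP in the gas phase. In electronic energy in the gas phase, the change from B3LYP-D3(BJ)/def2-SVP to B3LYP-D3(BJ)/6-31G(d)//B3LYP-D3(BJ)/def2-SVP moves the barrier, counted from the reactant at its lowest located minimum, by 0.2 kcal/mol: the two values count as about the same.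

A second functional enters with a basis set of its own, and the single point arrives at an 11.7 kcal/mol barrier in electronic energy above the reactant at its lowest located minimum at PBE0-D3(BJ)/def2-TZVP//B3LYP-D3(BJ)/def2-SVP in the gas phase. The step as a whole comes with a 0.9 kcal/mol reaction energy in electronic energy between the reactant and the product, each at its lowest located minimum at PBE0-D3(BJ)/def2-TZVP//B3LYP-D3(BJ)/def2-SVP in the gas phase. In electronic energy in the gas phase, the change from B3LYP-D3(BJ)/def2-SVP to PBE0-D3(BJ)/def2-TZVP//B3LYP-D3(BJ)/def2-SVP lowers the barrier, counted from the reactant at its lowest located minimum, by 3.3 kcal/mol.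

A third functional remains, and it appears with two basis sets. With the basis set of the geometry's level, the calculation arrives at a 15.5 kcal/mol barrier in electronic energy above the reactant at its lowest located minimum at ωB97X-D/def2-SVP//B3LYP-D3(BJ)/def2-SVP in the gas phase. Alongside stands a 1.6 kcal/mol reaction energy in electronic energy between the reactant and the product, each at its lowest located minimum at ωB97X-D/def2-SVP//B3LYP-D3(BJ)/def2-SVP in the gas phase. In electronic energy in the gas phase, the change from B3LYP-D3(BJ)/def2-SVP to ωB97X-D/def2-SVP//B3LYP-D3(BJ)/def2-SVP moves the barrier, counted from the reactant at its lowest located minimum, by 0.5 kcal/mol: the two values count as about the same. The second basis set brings a 14.9 kcal/mol barrier in electronic energy above the reactant at its lowest located minimum at ωB97X-D/def2-TZVP//B3LYP-D3(BJ)/def2-SVP in the gas phase. On the same geometries, the step as a whole comes with a 0.9 kcal/mol reaction energy in electronic energy between the reactant and the product, each at its lowest located minimum at ωB97X-D/def2-TZVP//B3LYP-D3(BJ)/def2-SVP in the gas phase. In electronic energy in the gas phase, the change from B3LYP-D3(BJ)/def2-SVP to ωB97X-D/def2-TZVP//B3LYP-D3(BJ)/def2-SVP moves the barrier, counted from the reactant at its lowest located minimum, by 0.1 kcal/mol: the two values count as about the same.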